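In `COC(=O)[N-:6]/[N+:7](C)=[N:8]/C.CC(=O)[C:5]#[CH:1]>>COC(=O)[N:6]1[N:7](C)[N:8](C)[C:5](C(C)=O)=[CH:1]1`, a methoxycarbonyl group sits on N6 of the azimine, methyl groups sit on N7 and N8, and an acetyl group sits on C5 of the alkyne, whose other triple-bonded carbon, C1, bears a hydrogen. The step drawn here, read from left to right, is a 1,3-dipolar cycloaddition of an azimine to an alkyne.

The azimine `C/[N:8]=[N+:7](\C)[N-:6]C(=O)OC` is an open chain of three nitrogen atoms. N6, at one end of the chain, carries the formal negative charge and is joined by a single bond to N7. N7, the central atom, carries the formal positive charge and is joined by a double bond to N8. N8, at the other end, bears no formal charge. The two ends of the chain thus carry different groups: a methoxycarbonyl group on N6 and a methyl group on N8.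

The alkyne `[CH:1]#[C:5]C(C)=O` is a terminal one. C5 and C1 are joined by a triple bond, and the carbonyl carbon of the acetyl group is attached directly to C5.

The drawn reaction pairs the methyl-bearing N8 with the acetyl-bearing C5, and the methoxycarbonyl-bearing N6 with the hydrogen-bearing C1. Two bonds form, N8-C5 and N6-C1. N8-N7 drops to a single bond, and C5-C1, a triple bond in the alkyne, is drawn as a double bond in the product. No atom is lost between the two sides of the reaction. The product `COC(=O)N1C=C(C(C)=O)N(C)N1C` is drawn without formal charges and holds a new five-membered ring of three nitrogen atoms and two carbon atoms.

The geometries come from B3LYP-D3(BJ)/def2-SVP; the barriers, electronic energies in the gas phase, count from the complex of the two partners. A complex of the two molecules lies 13.2 kcal/mol below them at B3LYP-D3(BJ)/def2-SVP, and the saddle point 4.5 kcal/mol below them: counted from the separated molecules the barrier would be negative, so the barriers here count from the complex. The depth of the complex is no sharp number here: in a double-zeta basis close partners borrow each other's basis functions, and that lowers both the complex and the transition state by a few kcal/mol against the separated molecules. This step's barrier reads 8.7 kcal/mol at B3LYP-D3(BJ)/def2-SVP and 12.9 kcal/mol at ωB97M-V/def2-TZVP, a move by +4.2 kcal/mol. In its class, 304 steps computed alike, the same change comes to +3.1 kcal/mol in the median and to between +1.9 kcal/mol and +4.6 kcal/mol in eight of ten: this step lies inside that span. The barrier at B3LYP-D3(BJ)/def2-SVP with the class's median added came within 1.5 kcal/mol of the barrier at ωB97M-V/def2-TZVP in eight of ten or more of these steps: allow for as much on a next step of the class. For this step too the sum came within the allowance: 11.8 kcal/mol, 1.1 kcal/mol from its barrier at ωB97M-V/def2-TZVP; with nothing added the two barriers lie 4.2 kcal/mol apart; this step is one of the 304 steps counted.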